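`[CH2:3]=[S+:7][O-:5].COC(=O)C[C:4]#[CH:9]`

The ring in which the bonds change has five atoms: C3, S7 and O5 of `[CH2:3]=[S+:7][O-:5]`, and C4 and C9 of `COC(=O)C[C:4]#[CH:9]`. S7 stands in the middle of its chain and carries the formal positive charge, and O5 carries the formal negative charge. C4 is the substituted carbon of the triple bond, the one with the methylene arm that leads to the methyl ester. C9 is the terminal carbon and bears a hydrogen. The chain ends in C3 and O5, and the triple bond ends in C4 and C9. There are two ways to pair these ends, and each closes the ring.

In one pairing the substituted carbon goes to carbon: `[CH2:3]=[S+:7][O-:5].COC(=O)C[C:4]#[CH:9]>>COC(=O)C[C:4]1=[CH:9][O:5][S:7][CH2:3]1`. C3-C4 and O5-C9 are the two bonds that form, and in `COC(=O)C[C:4]1=[CH:9][O:5][S:7][CH2:3]1` the arm stands on the ring carbon joined to C3. In the other pairing the substituted carbon goes to oxygen: `[CH2:3]=[S+:7][O-:5].COC(=O)C[C:4]#[CH:9]>>COC(=O)C[C:4]1=[CH:9][CH2:3][S:7][O:5]1`. C3-C9 and O5-C4 are the two bonds that form, and in `COC(=O)C[C:4]1=[CH:9][CH2:3][S:7][O:5]1` the arm stands on the ring carbon joined to O5. On either path C3-S7, drawn double, drops to a single bond, and the triple bond between C4 and C9 ends as a double bond. S7 stays joined to both C3 and O5, and the ester group stays outside the ring.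

What does each transition state look like, how high does it stand above the separated molecules, and which pairing has the smaller barrier?

By bond order is meant the Wiberg bond order in the IAO basis, at B3LYP-D3(BJ)/def2-SVP. Take the substituted carbon at carbon path, which joins C3 to the carbon with the arm and O5 to the terminal carbon. The optimised structure has 2.19 Å for C3-C4 and 2.18 Å for O5-C9 at the transition state of the substituted carbon at carbon path. How far has each new bond come there? C3-C4 stands at 35% of its change in bond order, and O5-C9 stands at 28% of its change in bond order.

Now the other pairing, where C3 meets the terminal carbon and O5 meets the carbon with the arm. Its optimised structure has 2.11 Å for C3-C9 and 2.34 Å for O5-C4 at the transition state of the substituted carbon at oxygen path. For the same question, C3-C9 stands at 39% of its change in bond order, and O5-C4 stands at 22% of its change in bond order.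

How high are the two barriers? Here the level is ωB97M-V/def2-TZVP//B3LYP-D3(BJ)/def2-SVP in the gas phase, energies are told in electronic energy and a barrier is measured from the separated molecules, save where something else is named. In the calculation, from the substituted carbon at carbon path to the substituted carbon at oxygen path the barrier in electronic energy above the separated molecules at ωB97M-V/def2-TZVP//B3LYP-D3(BJ)/def2-SVP in the gas phase goes down by 2.7 kcal/mol, from 22.0 kcal/mol to 19.3 kcal/mol. With both barriers in hand, the substituted carbon at oxygen path is favoured over the substituted carbon at carbon path, of the paths computed.

What sets the two transition states apart? One question is where each stands on its path. The transition state is early in both paths. Another concerns the two new bonds of the oxygen path: which of them has come further? C3-C9 is further along than O5-C4 at the transition state of the substituted carbon at oxygen path.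

Do the two ring products differ as well? As computed, the reaction energy in electronic energy between the separate, relaxed molecules of the two sides at ωB97M-V/def2-TZVP//B3LYP-D3(BJ)/def2-SVP in the gas phase on the substituted carbon at carbon path, -53.2 kcal/mol, is higher than that on the substituted carbon at oxygen path, -54.7 kcal/mol.

And the barriers at the level used for the geometries? There the calculation has it that the barrier in electronic energy above the separated molecules at B3LYP-D3(BJ)/def2-SVP in the gas phase on the substituted carbon at oxygen path, 8.8 kcal/mol, is lower than that on the substituted carbon at carbon path, 11.4 kcal/mol.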